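Look at what has to change in `CC(C)(C)C[CH2:4][OH:3]>>[H]/[O+:3]=[C-:4]/CC(C)(C)C.[H][H]`: the bond H4a-H4b has to form, and the bonds C4-H4a and C4-H4b have to break. C4-O3 rises to a double bond. What remains on the carbon once this is done? C4 has lost both of its hydrogens, and you can read a formal negative charge on C4 and a formal positive charge on O3 from the drawn product. O3 keeps its own hydrogen, and the carbon chain on C4 stays as drawn. The second product is dihydrogen, `[H][H]`.

Where do the structures come from? The saddle point and the minima on both sides were optimised at B3LYP-D3(BJ)/def2-SVP in the gas phase. At the saddle point, three of the four named atoms form a ring, and a bond that changes lies outside it.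

Two questions are open now. How high is the barrier to this step, and what is its reaction energy? And how far do those numbers differ from level to level, with the structures left as they are?

What follows is electronic energy at B3LYP-D3(BJ)/def2-SVP in the gas phase wherever nothing else is named, with each barrier counted from the minimum at the reactant end of the path. For the climb, the calculation gives an 85.8 kcal/mol barrier in electronic energy above the minimum at the reactant end of the path at B3LYP-D3(BJ)/def2-SVP in the gas phase. For the step from end to end, you get a reaction energy of 71.5 kcal/mol in electronic energy between the minima at the two ends of the path at B3LYP-D3(BJ)/def2-SVP in the gas phase.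

Now keep those optimised structures and take a single point at the next level. What comes out for the climb? You get a 93.1 kcal/mol barrier in electronic energy above the minimum at the reactant end of the path at M06-2X/def2-TZVP//B3LYP-D3(BJ)/def2-SVP in the gas phase. And from end to end? The answer is a reaction energy of 71.8 kcal/mol in electronic energy between the minima at the two ends of the path at M06-2X/def2-TZVP//B3LYP-D3(BJ)/def2-SVP in the gas phase. How large is the shift in the barrier? In electronic energy in the gas phase, the change from B3LYP-D3(BJ)/def2-SVP to M06-2X/def2-TZVP//B3LYP-D3(BJ)/def2-SVP raises the barrier, counted from the minimum at the reactant end of the path, by 7.4 kcal/mol.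

The last level to look at is again a single point on the same structures. Here the climb comes out as a 90.3 kcal/mol barrier in electronic energy above the minimum at the reactant end of the path at ωB97M-V/def2-TZVP//B3LYP-D3(BJ)/def2-SVP in the gas phase. For the step from end to end, you have a reaction energy of 69.9 kcal/mol in electronic energy between the minima at the two ends of the path at ωB97M-V/def2-TZVP//B3LYP-D3(BJ)/def2-SVP in the gas phase. And the shift in the barrier this time? In electronic energy in the gas phase, the change from B3LYP-D3(BJ)/def2-SVP to ωB97M-V/def2-TZVP//B3LYP-D3(BJ)/def2-SVP raises the barrier, counted from the minimum at the reactant end of the path, by 4.5 kcal/mol.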